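On the board we have `C[O:6][C:4](N)(N)[CH2:8][CH2:9]C>>C[O:6][CH2:8][C:4](N)(N)[CH2:9]C` and, next to it, `N[C:12](N)=[C:7](N)N[CH:10]=O>>N[CH:12](N)[C@:7]1(N)N[C:10]1=O`. Do the exchange of a methoxy group and an ethyl group between two neighbouring carbons of a diamino ether, and the shift of a formyl hydrogen with ring closure in a triamino alkene, have barriers that lie close to each other, both in electronic energy and in the final free energy?

We begin with the first reaction and read its reactant, `C[CH2:9][CH2:8][C:4](N)(N)[O:6]C`. It is an open chain, and every bond in it is drawn single. The centre is C4, which bears two amino groups, a methoxy group through O6, and a propyl chain through C8. C8 is a methylene, C9 is the methylene beyond it, and a methyl group ends the chain. Four bonds change. C4-O6 breaks and C8-O6 forms, and with these two changes the methoxy group moves from C4 to its neighbour C8. C8-C9 breaks and C4-C9 forms, and the ethyl group, C9 with its methyl, goes the opposite way, from C8 to C4. The link between C4 and C8 is drawn on both sides of the arrow. In the product, `C[CH2:9][C:4](N)(N)[CH2:8][O:6]C`, C4 keeps both amino groups and now bears an ethyl group and a methoxymethyl group. What is new is an ether oxygen on a plain methylene, one carbon away from the two nitrogens. Every hydrogen sits on the same atom on both sides of the arrow.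

Now we turn to the second reaction and its reactant, `N[C:12](N)=[C:7](N)N[CH:10]=O`. Here we have a carbon-carbon double bond between C12 and C7. C12 bears two amino groups. C7 bears one amino group and a nitrogen that carries one hydrogen and the formyl group, and the formyl group is C10 with its carbonyl oxygen and H10. C10-H10 breaks and C12-H10 forms, and the formyl hydrogen ends up on the carbon with the two amino groups. C7-C10 forms, and C7-C12 drops to a single bond. The product, `NC(N)[C@]1(N)NC1=O`, holds a ring of three atoms: two carbons and the nitrogen between them, with the carbonyl group kept on one of the ring carbons. The other ring carbon is drawn as a stereocentre, with an amino group and the diaminomethyl group on it.

Where are the two alike, going by the drawings? In each, a carbon carries two amino groups. In each, the reacting atoms form a ring of four at the transition state. Where do they part? The diamino ether has single bonds alone and ends as another open chain, while the formamide has two double bonds at the start and ends with one double bond and a ring. In the ether two bonds form and two break, all of them between carbon and carbon or carbon and oxygen. In the formamide two bonds form and one breaks, and a hydrogen is passed along. Reading the two lists of bonds side by side, one or more of the bonds that form or break in the second reaction end at a hydrogen atom, in the first reaction none does; both start from one molecule and end as one.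

All barriers here stand at ωB97M-V/def2-TZVP on geometries from B3LYP-D3(BJ)/def2-SVP in the gas phase; each barrier is counted from the minimum at the reactant end of the path. Temperature 298.15 K; zero-point and thermal terms from a frequency calculation at B3LYP-D3(BJ)/def2-SVP. The first reaction's barrier in kcal/mol: electronic energy 91.2; with zero-point energy 86.2; enthalpy 87.2; free energy (harmonic, 1 atm) 85.1; free energy (low modes after Grimme, 1 M) 85.2. The second reaction's barrier in kcal/mol: electronic energy 90.4; with zero-point energy 85.9; enthalpy 85.7; free energy (harmonic, 1 atm) 86.5; free energy (low modes after Grimme, 1 M) 86.2. Moving the standard state from 1 atm to 1 M leaves both free-energy barriers as they are: in each reaction one species goes in and one saddle point comes out. Apart from the standard state, the last step moves the first reaction's barrier by +0.1 and the second's by -0.3 kcal/mol: the low modes' treatment after Grimme.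

For the methoxy-ethyl exchange and the formyl hydrogen shift, the two barriers lie within 1.0 kcal/mol of each other at both ends of the series, in electronic energy and in free energy (low modes after Grimme, 1 M). Both molecules carry bonds to hydrogen, and adding zero-point energy moves the first reaction's barrier by -5.0 and the second's by -4.5 kcal/mol: about the same step in both. Counting the bonds to hydrogen off the drawings, we get fourteen in the diamino ether and eight in the formamide: the first reaction has fourteen modes above 2,500 cm-1 in the reactant and fourteen at the saddle point; the second has eight and seven; in both the first count equals the number of bonds to hydrogen atoms. With C10-H10 among the breaking bonds of the second reaction, the modes above 2,500 cm-1 move the first reaction's barrier by -0.1 and the second's by -3.9 kcal/mol: the second reaction's part is the lower by 3.8 kcal/mol; all other modes together move the first's by -4.9 and the second's by -0.6 kcal/mol. Across pairs where one reaction passes a hydrogen along and the other moves carbon and oxygen alone, in 79 of 100 pairs of this kind the zero-point step is the lower where a hydrogen is among the atoms whose bonds form or break; in this pair the two steps are about the same. The methoxy-ethyl exchange has relatives in the same body of calculations: among the 2,894 reactions from one molecule with no hydrogen among the atoms whose bonds form or break, whose changing bonds close a ring of four, the zero-point step has a median of -1.9 and its first and last tenth at -3.3 and -0.8 kcal/mol: the first reaction's, -5.0 kcal/mol, lies below the first. Relatives of the formyl hydrogen shift are counted likewise, and the second reaction's zero-point step, -4.5 kcal/mol, lies between the first and the last tenth of the 830 reactions from one molecule, where a hydrogen goes from carbon to carbon: median -3.7, first and last tenth -5.2 and -2.7 kcal/mol.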